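`C=C/[CH:3]=[N+:5](/C)[O-:6].FC(F)(F)OC[C:4]#[CH:9]`

A ring of five atoms is where the bonds change: C3, N5 and O6 come from `C=C/[CH:3]=[N+:5](/C)[O-:6]`, and C4 and C9 come from `FC(F)(F)OC[C:4]#[CH:9]`. Within the three-atom unit, C3 is doubly bonded to N5, N5 bears a formal positive charge and O6 a formal negative charge; a vinyl group stands on C3 and a methyl group on N5. In the partner, C4 and C9 are joined by a triple bond. C4 carries a methylene group with a trifluoromethoxy substituent, and C9 carries a hydrogen.

Two new bonds close the ring, and the two ends of the triple bond can meet C3 and O6 in two ways. One path is drawn as `C=C/[CH:3]=[N+:5](/C)[O-:6].FC(F)(F)OC[C:4]#[CH:9]>>C=C[C@H:3]1[N:5](C)[O:6][CH:9]=[C:4]1COC(F)(F)F`: C3-C4 and O6-C9 form, and the substituted carbon of the ring stands next to C3. The rival path is drawn as `C=C/[CH:3]=[N+:5](/C)[O-:6].FC(F)(F)OC[C:4]#[CH:9]>>C=C[C@@H:3]1[N:5](C)[O:6][C:4](COC(F)(F)F)=[CH:9]1`: C3-C9 and O6-C4 form, and the substituted carbon stands next to O6. On each path C3-N5 drops to a single bond and the triple bond between C4 and C9 drops to a double bond. Each product is a ring of five atoms with N5 bonded to O6, the vinyl group on C3 and the methyl group on N5.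

What stays open can be put as questions. How far have the new bonds come at each transition state? How high is each barrier? What distinguishes the two transition states?

Bond orders are Wiberg bond orders in the IAO basis, at B3LYP-D3(BJ)/def2-SVP. For the path that joins the substituted carbon to C3, C3-C4 has covered 31% of the way to its product bond order at the transition state of the substituted carbon at carbon path, and O6-C9 has covered 35% of the way to its product bond order. In the rival orientation, C3-C9 has covered 36% of the way to its product bond order at the transition state of the substituted carbon at oxygen path, and O6-C4 has covered 31% of the way to its product bond order.

Both paths start from the same two molecules, and the next question concerns the height of each barrier. Unless something else is named, an energy here is an electronic energy at ωB97M-V/def2-TZVP on geometries from B3LYP-D3(BJ)/def2-SVP in the gas phase and a barrier is counted from the separated molecules. Set side by side, the barrier in electronic energy above the separated molecules at ωB97M-V/def2-TZVP//B3LYP-D3(BJ)/def2-SVP in the gas phase on the substituted carbon at oxygen path, 10.8 kcal/mol, and that on the substituted carbon at carbon path, 10.2 kcal/mol, are about the same. In terms of the gap, the barrier in electronic energy above the separated molecules at ωB97M-V/def2-TZVP//B3LYP-D3(BJ)/def2-SVP in the gas phase of the substituted carbon at carbon path and that of the substituted carbon at oxygen path lie 0.6 kcal/mol apart, which counts as about the same. Can one path be named on these barriers? The substituted carbon at carbon path and the substituted carbon at oxygen path lie too close to name a winner.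

What distinguishes the two saddle points in their structures? The two paths are about the same in the mean share of their change in bond order that the two forming bonds have made and the synchronicity, all at the transition state. Within the path that joins C3 to C4, how do the two new bonds stand against each other? At the transition state of the substituted carbon at carbon path, O6-C9 and C3-C4 are about equally far along. Where do the saddle points lie between the two ends of each path? The transition state is early in both paths.

The two products carry the substituted carbon in different places of the ring, and the question now concerns their energies. The reaction energy in electronic energy between the separate, relaxed molecules of the two sides at ωB97M-V/def2-TZVP//B3LYP-D3(BJ)/def2-SVP in the gas phase on the substituted carbon at carbon path, -49.8 kcal/mol, is lower than that on the substituted carbon at oxygen path, -48.7 kcal/mol. How do the two barriers stand at the level that supplied the geometries? The barrier in electronic energy above the separated molecules at B3LYP-D3(BJ)/def2-SVP in the gas phase on the substituted carbon at carbon path, 5.6 kcal/mol, is lower than that on the substituted carbon at oxygen path, 7.4 kcal/mol.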